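`CC(C)(C)[CH:9]=[C:8]=O.BrC=[C:7]=[O:5]`

I start with the drawing. One ketene carries a tert-butyl group on C9, the carbon next to its central carbon C8. The other ketene carries a bromine on the carbon next to its central carbon C7, and O5 is the oxygen on C7. The reaction as drawn: `CC(C)(C)[CH:9]=[C:8]=O.BrC=[C:7]=[O:5]>>CC(C)(C)[C@H:9]1[C:8](=O)[O:5]/[C:7]1=C/Br`.

I read the product atom by atom. C9-C7 forms. C8-O5 forms. C9, C8, O5 and C7 are now linked, so a four-membered ring closes. C9-C8 drops to a single bond. C7-O5 drops to a single bond. C8 keeps its carbonyl oxygen, and the bromine-bearing carbon stays double-bonded to C7, outside the ring. As drawn, from left to right, this step is a [2+2] cycloaddition of two ketenes to a 4-alkylidene beta-lactone (the diketene type).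

Now the levels. The saddle point and the minima on both sides were optimised at B3LYP-D3(BJ)/def2-SVP. Every other level here is a single point on those structures. That leaves me three questions. How high is the barrier at each level? What does each level give for the reaction energy? How far does each barrier lie from the one at the geometry's own level?

Unless something else is named, an energy here is an electronic energy at B3LYP-D3(BJ)/def2-SVP in the gas phase, and a barrier is counted from the separated molecules. I begin with the geometry's own level, and the calculation gives a 16.7 kcal/mol barrier in electronic energy above the separated molecules at B3LYP-D3(BJ)/def2-SVP in the gas phase. The first single point comes out with a 20.2 kcal/mol barrier in electronic energy above the separated molecules at M06-2X/def2-TZVP//B3LYP-D3(BJ)/def2-SVP in the gas phase. The second single point yields a 20.3 kcal/mol barrier in electronic energy above the separated molecules at ωB97X-D/def2-TZVP//B3LYP-D3(BJ)/def2-SVP in the gas phase.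

Now the reaction energies, in the same order. From the geometry's own level I get a reaction energy in electronic energy between the separate, relaxed molecules of the two sides at B3LYP-D3(BJ)/def2-SVP in the gas phase that comes to -35.0 kcal/mol. The first single point brings a reaction energy in electronic energy between the separate, relaxed molecules of the two sides at M06-2X/def2-TZVP//B3LYP-D3(BJ)/def2-SVP in the gas phase that comes to -33.2 kcal/mol. The second brings a reaction energy in electronic energy between the separate, relaxed molecules of the two sides at ωB97X-D/def2-TZVP//B3LYP-D3(BJ)/def2-SVP in the gas phase that comes to -33.9 kcal/mol.

Last, the third question. I keep the same order of levels. Set against B3LYP-D3(BJ)/def2-SVP, M06-2X/def2-TZVP//B3LYP-D3(BJ)/def2-SVP raises the barrier, counted from the separated molecules, by 3.5 kcal/mol, both in electronic energy in the gas phase. I go on to the second single point. Set against B3LYP-D3(BJ)/def2-SVP, ωB97X-D/def2-TZVP//B3LYP-D3(BJ)/def2-SVP raises the barrier, counted from the separated molecules, by 3.6 kcal/mol, both in electronic energy in the gas phase.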